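The bonds to be made and broken go by the atom labels of the reaction as drawn: `C[C:1](C)([OH:2])[C:6](=O)[NH:4]N>>C[C:1](C)([C:6](=O)[OH:2])[NH:4]N`. A carbon-nitrogen bond forms, a carbon-oxygen bond forms, a carbon-nitrogen bond breaks and a carbon-oxygen bond breaks: this pattern the step shares with the other members of its class, steps that start from one molecule, all from two public data sets, all recomputed alike. The class takes in which changing bonds share an atom and leaves out all else in a structure; in size the members go up to 10 non-hydrogen atoms. The starting molecule is a hydrazide with a tertiary alcohol next to its carbonyl group. C1 carries two methyl groups, the hydroxyl oxygen O2 and the carbonyl carbon C6. C6 carries the carbonyl oxygen and N4, and N4 carries one hydrogen and a terminal amino nitrogen. O2 carries one hydrogen. Two bonds form, C1-N4 and C6-O2, and two break, C1-O2 and N4-C6. At the saddle point the reacting atoms C1, O2, C6 and N4 form a ring of four atoms. The product is a carboxylic acid with a hydrazine group on its alpha carbon: C1 now bears N4, and C6 now bears O2 as the hydroxyl oxygen of the acid group, beside its carbonyl oxygen. Electronic energies in the gas phase, barriers from the minimum at the reactant end of the path; both levels on geometries from B3LYP-D3(BJ)/def2-SVP. At B3LYP/def2-SVP this step's barrier is 77.6 kcal/mol, at B3LYP-D3(BJ)/def2-SVP 77.9 kcal/mol: a move by +0.3 kcal/mol. Eight of ten of the 107 steps of its class computed alike show a move between -0.8 kcal/mol and +0.3 kcal/mol, with a median of -0.2 kcal/mol: this step lies at the upper edge of that span. A small median move, -0.2 kcal/mol: the allowance is what to mind; what carries over to a next step computed alike is the barrier at B3LYP/def2-SVP plus the class's median, with an allowance of 0.6 kcal/mol, as an estimate of the barrier at B3LYP-D3(BJ)/def2-SVP: eight of ten or more of the counted steps lay inside. With nothing added this step's barriers at B3LYP/def2-SVP and at B3LYP-D3(BJ)/def2-SVP lie 0.3 kcal/mol apart; the class's median added gives a sum of 77.4 kcal/mol, 0.5 kcal/mol away: within the allowance; here the barrier at B3LYP/def2-SVP taken as it is lies nearer than the sum. This step is itself among the 107 steps counted.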